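`COC[C:6]1=[CH:9][C:8](=O)[C@@H:1]1[Si](C)(C)C`

What does replacing the methoxymethyl group on C6 with a bromo group do to the ring opening of these four-membered ketones?

Let us begin with the bonds, reading them off the drawing of the methoxymethyl member, `COC[C:6]1=[CH:9][C:8](=O)[C@@H:1]1[Si](C)(C)C>>COC/[C:6]([CH:9]=[C:8]=O)=[CH:1]\[Si](C)(C)C`: C8-C1 breaks, and no new bond forms. The bromo member, `C[Si](C)(C)[C@H:1]1[C:8](=O)[CH:9]=[C:6]1Br>>C[Si](C)(C)/[CH:1]=[C:6](\Br)[CH:9]=[C:8]=O`, carries the same atom labels and the same drawn change. Around the ring, the remaining bonds are redrawn as well: C8-C9 rises to a double bond, C6-C1 rises to a double bond, and C9-C6 drops to a single bond.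

Now let us place the change. The varied group stands on C6, and C6 is bonded to C1, one end of the breaking bond. That puts the group next to an atom that loses a bond. C1 carries its trimethylsilyl group in both members, and C8 carries its oxygen in both.

Three questions are open, then. What happens to the barrier from one member to the other? What does the transition state look like in each member? Where does each step end?

Take the barrier to begin with. The setting, unless another is named: electronic energy, ωB97M-V/def2-TZVP//B3LYP-D3(BJ)/def2-SVP, the gas phase; a barrier is measured from the reactant at its lowest located minimum. In the calculation, from the methoxymethyl member to the bromo member the barrier in electronic energy above the reactant at its lowest located minimum at ωB97M-V/def2-TZVP//B3LYP-D3(BJ)/def2-SVP in the gas phase goes down by 2.6 kcal/mol, from 28.9 kcal/mol to 26.3 kcal/mol.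

Next, let us look inside the two transition states. For this, the bond orders are of Wiberg's kind, in the IAO basis and the charges are IAO charges, at B3LYP-D3(BJ)/def2-SVP. The bond to ask about is C8-C1, the one that breaks, along with the two atoms at its ends. How far has that bond come in each member, and what charge sits on C8 and on C1? The two members are about the same in the share of its change in bond order that C8-C1 has made, the charge on C8 and the charge on C1, all at the transition state. And where does each saddle point lie along its path? Here the transition state is central in both members.

Then comes the end of the step. The ring has opened to an open chain, `COC/[C:6]([CH:9]=[C:8]=O)=[CH:1]\[Si](C)(C)C` for the methoxymethyl member and `C[Si](C)(C)/[CH:1]=[C:6](\Br)[CH:9]=[C:8]=O` for the bromo member, with the varied group still on C6. Setting the two ends side by side, the reaction energy in electronic energy between the reactant and the product, each at its lowest located minimum at ωB97M-V/def2-TZVP//B3LYP-D3(BJ)/def2-SVP in the gas phase for the methoxymethyl member, -2.2 kcal/mol, and that for the bromo member, -1.6 kcal/mol, are about the same.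

One comparison remains, and it takes us back to the barriers, this time at the level used for the geometries. The barrier in electronic energy above the reactant at its lowest located minimum at B3LYP-D3(BJ)/def2-SVP in the gas phase for the methoxymethyl member, 26.0 kcal/mol, is higher than that for the bromo member, 22.5 kcal/mol.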